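The first thing the forecaster would see is a sulfur atom on the end of a four-carbon chain. I write the step down: `CS/[CH:1]=[CH:5]/[CH:2]=[CH2:3].O=C1C[C:9](=[CH2:8])C(=O)O1>>CS[C@@H:1]1[CH:5]=[CH:2][CH2:3][CH2:8][C@:9]12CC(=O)OC2=O`. The step drawn here, read from left to right, is a Diels-Alder reaction. Partner A is `[CH2:3]=[CH:2]/[CH:5]=[CH:1]/SC`, which bears C1, C2, C3 and C5, and partner B is `[CH2:8]=[C:9]1CC(=O)OC1=O`, which bears C8 and C9.

I read the drawing before anything else. C1 carries the sulfur. C3 is the other end of the chain, a methylene end. C8 is the methylene end on partner B, outside its ring. C9 is a ring carbon, and a carbonyl group sits next to it. Two bonds form, C3-C8 and C1-C9, and a six-membered ring closes in the product. C2-C5 rises to a double bond. C3-C2 drops to a single bond. C5-C1 drops to a single bond. C8-C9 drops to a single bond. That much I can commit to from the structures alone.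

Now the forecaster's line of thought. The forecaster reasoned that the sulfur on C1 would act as a donor. It reasoned that this donor would raise the occupied orbital of the diene. The forecaster expected C3 to become the most nucleophilic carbon. The forecaster thought the carbonyl group on C9 would place the largest empty-orbital coefficient on C8. C3 and C8 should then be the matched pair. The forecaster expected C3-C8 to be partly formed at the transition state. The forecaster expected C1-C9 to stay long, because C9 would have to become quaternary. The diene end should approach C9 only reluctantly. The forecaster pictured an early transition state from these two distances.

The barrier came next. The forecaster judged that the two partners would give a decent electronic push. It reasoned that the loss of translational and rotational freedom would add a large entropic cost. The forecaster assumed that the substitution at C9 would add to that cost. The forecaster concluded that the barrier would be a balance of these terms.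

I go to the calculation in three questions: how long, how far, how high.

How long, then? At the methylene ends, the optimised structure has a C3-C8 distance of 2.01 Å at the transition state. The forecast of 2.08 Å for C3-C8 was 0.07 Å too long, which counts as a hit. At the sulfur end, the structure has a C1-C9 distance of 2.79 Å. The forecast of 2.75 Å for C1-C9 was 0.04 Å too short, which counts as a hit. For scale, the product has a C3-C8 distance of 1.53 Å at the product end of the path and a C1-C9 distance of 1.56 Å.

How far? Distances are one gauge, and I want a second one. Bond orders are Wiberg bond orders in the IAO basis and charges are IAO charges, at B3LYP-D3(BJ)/def2-SVP. The new bonds carry a bond order of 0.49 for C3-C8 at the transition state and a bond order of 0.14 for C1-C9. C3-C8 has made 49% of its change in bond order, and C1-C9 has made 15% of its change in bond order. Now the old bonds of the chain. There I read a bond order of 1.37 for C2-C5, a bond order of 1.41 for C3-C2 and a bond order of 1.50 for C5-C1. On partner B I read a bond order of 1.40 for C8-C9. On average the two forming bonds stand at 32% of their change in bond order. The blind forecast that the transition state would be early holds: the transition state is early. The path has a single stage.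

What about charge? Partner A has given up 0.23 e of charge at the transition state, and partner B has taken up 0.23 e of charge at the transition state. Which orbital pair sits closest? The gap from the HOMO of partner A to the LUMO of partner B at B3LYP-D3(BJ)/def2-SVP, 3.3 eV, is smaller than the gap from the HOMO of partner B to the LUMO of partner A at B3LYP-D3(BJ)/def2-SVP, 7.0 eV.

How high? The level is B3LYP-D3(BJ)/def2-TZVP//B3LYP-D3(BJ)/def2-SVP in the gas phase and the energies are given in free energy (harmonic, 1 atm), unless something else is named; a barrier is counted from the separated molecules. Distortion comes at a price, so I take that term next. The electronic distortion energy of partner B at B3LYP-D3(BJ)/def2-SVP in the gas phase, 11.0 kcal/mol, is smaller than that of partner A, 15.0 kcal/mol. Against that stands an electronic interaction energy of -24.8 kcal/mol between the two distorted partners at the transition state at B3LYP-D3(BJ)/def2-SVP in the gas phase. The full step carries a reaction energy in free energy (harmonic, 1 atm) between the separate, relaxed molecules of the two sides at B3LYP-D3(BJ)/def2-TZVP//B3LYP-D3(BJ)/def2-SVP in the gas phase that comes to -15.7 kcal/mol. I turn to the climb itself. The calculation has a 22.2 kcal/mol barrier in free energy (harmonic, 1 atm) above the separated molecules at B3LYP-D3(BJ)/def2-TZVP//B3LYP-D3(BJ)/def2-SVP in the gas phase. The blind forecast of 26.0 kcal/mol for the barrier in free energy (harmonic, 1 atm) above the separated molecules at B3LYP-D3(BJ)/def2-TZVP//B3LYP-D3(BJ)/def2-SVP in the gas phase was 3.8 kcal/mol too high. For steps of this kind the more reliable ωB97M-V/def2-TZVP puts the reaction energy about 10 kcal/mol lower than B3LYP-D3(BJ)/def2-TZVP does, which would make it about -26 kcal/mol in free energy for this step. For steps of this kind ωB97M-V/def2-TZVP puts the barrier about 3 kcal/mol higher than B3LYP-D3(BJ)/def2-TZVP does.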